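`CC(C)[S:9][O:3][CH2:7][C:2]#[C:6]C1CC1`

The ring in which the bonds change has five atoms at the saddle point, S9, O3, C7, C2 and C6, and the step that runs through it is `CC(C)[S:9][O:3][CH2:7][C:2]#[C:6]C1CC1>>CC(C)[S@:9](=[O:3])[C:6](C1CC1)=[C:2]=[CH2:7]`. The step drawn here, read from left to right, is a [2,3]-sigmatropic rearrangement of a propargylic sulfenate to an allenyl sulfoxide.

What do the drawn structures settle? On the left, S9 carries the isopropyl group and is bonded to O3. O3 is bonded to the methylene carbon C7, C7 to the alkyne carbon C2, and C2 by a triple bond to C6, which bears the cyclopropyl group. On the right, the new bond C6-S9 forms and C7-O3 breaks. C2-C7 rises to a double bond, and O3-S9 rises to a double bond. C6-C2, triple on the left, is drawn double on the right. The product is an allene with sulfur on one of its end carbons.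

Where do the energies come from? The saddle point and the minima on both sides were optimised at B3LYP-D3(BJ)/def2-SVP, and every other level here is a single point on those structures. Three questions are open. What does each other level do to the barrier? How high is the barrier at each level? What is the reaction energy at each? What follows is electronic energy at B3LYP-D3(BJ)/def2-SVP in the gas phase, with each barrier counted from the reactant at its lowest located minimum, wherever nothing else is named.

Take the change of basis set with the same functional in place. Set against B3LYP-D3(BJ)/def2-SVP, B3LYP-D3(BJ)/6-31G(d)//B3LYP-D3(BJ)/def2-SVP lowers the barrier, counted from the reactant at its lowest located minimum, by 1.2 kcal/mol; both barriers are in electronic energy in the gas phase.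

The second single point changes functional and basis set alike. Set against B3LYP-D3(BJ)/def2-SVP, M06-2X/6-311+G(d,p)//B3LYP-D3(BJ)/def2-SVP raises the barrier, counted from the reactant at its lowest located minimum, by 6.6 kcal/mol; both barriers are in electronic energy in the gas phase.

The third changes both again, with a further functional. Set against B3LYP-D3(BJ)/def2-SVP, ωB97M-V/def2-TZVP//B3LYP-D3(BJ)/def2-SVP raises the barrier, counted from the reactant at its lowest located minimum, by 1.4 kcal/mol; both barriers are in electronic energy in the gas phase.

How high, then, is the barrier itself? Level after level on the same structures (the saddle point and the minima on both sides, from B3LYP-D3(BJ)/def2-SVP), the barrier in electronic energy above the reactant at its lowest located minimum in the gas phase reads 22.5 kcal/mol at B3LYP-D3(BJ)/def2-SVP, 21.3 kcal/mol at B3LYP-D3(BJ)/6-31G(d), 29.1 kcal/mol at M06-2X/6-311+G(d,p) and 23.9 kcal/mol at ωB97M-V/def2-TZVP.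

What remains is the step as a whole, from the reactant to the allenyl sulfoxide. The calculation gives a 4.8 kcal/mol reaction energy at B3LYP-D3(BJ)/def2-SVP in the gas phase, in electronic energy, between the reactant and the product, each at its lowest located minimum. Next comes a 2.6 kcal/mol reaction energy at B3LYP-D3(BJ)/6-31G(d)//B3LYP-D3(BJ)/def2-SVP in the gas phase, in electronic energy, between the reactant and the product, each at its lowest located minimum. Then stands a 7.6 kcal/mol reaction energy at M06-2X/6-311+G(d,p)//B3LYP-D3(BJ)/def2-SVP in the gas phase, in electronic energy, between the reactant and the product, each at its lowest located minimum. The list closes with a -2.3 kcal/mol reaction energy at ωB97M-V/def2-TZVP//B3LYP-D3(BJ)/def2-SVP in the gas phase, in electronic energy, between the reactant and the product, each at its lowest located minimum.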